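In `Cl/[CH:8]=[CH:4]/[CH:3]=[CH2:9]` and `CC[C:6](C=O)=[CH2:1]` the bonds to make are C9-C6 and C8-C1, or else C9-C1 and C8-C6. I write out the pairing through C9-C6: `Cl/[CH:8]=[CH:4]/[CH:3]=[CH2:9].CC[C:6](C=O)=[CH2:1]>>CC[C@@:6]1(C=O)[CH2:9][CH:3]=[CH:4][C@H:8](Cl)[CH2:1]1`. I write out the pairing through C9-C1 as well: `Cl/[CH:8]=[CH:4]/[CH:3]=[CH2:9].CC[C:6](C=O)=[CH2:1]>>CC[C@:6]1(C=O)[C@H:8](Cl)[CH:4]=[CH:3][CH2:9][CH2:1]1`. Each product has a six-membered ring. Under either pairing, C9-C3, C4-C8 and C6-C1 each drop to a single bond. C3-C4 rises to a double bond.

Now the substituents. C8 carries the chlorine. C6 carries the ethyl group and the formyl group. C9 and C1 are methylene ends. With C8-C6 the two substituted carbons become ring neighbours, and the paths take the name ortho. With C8-C1 the ring carbon C1 stands between them, and the paths take the name meta.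

Each pairing comes in two shapes, endo and exo, with formyl as the reference group. I now have four paths from one pair of molecules: endo meta, exo ortho, endo ortho and exo meta. Each transition state has a ring of six reacting atoms. That settles the fork.

What is open? How far has each new bond come at each transition state? How high is each barrier? Does anything at the transition states go along with those barriers?

Before I measure anything, I fix my terms: by bond order is meant the Wiberg bond order in the IAO basis, by charge the IAO charge, at B3LYP-D3(BJ)/def2-SVP.

I take the paths in turn. The optimised structure has 2.48 Å for C9-C6 and 2.09 Å for C8-C1 at the transition state of the endo meta path. Which new bond has come further there? C8-C1 is further along than C9-C6 at the transition state of the endo meta path.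

Now the other pairing. The saddle point shows 2.03 Å for C9-C1 and 2.65 Å for C8-C6 at the transition state of the exo ortho path. Which new bond has come further this time? At the transition state of the exo ortho path, C9-C1 is further along than C8-C6.

Same pairing, other shape. Here I read 2.03 Å for C9-C1 and 2.66 Å for C8-C6 at the transition state of the endo ortho path. And the balance between the two new bonds? At the transition state of the endo ortho path, C8-C6 is less advanced than C9-C1.

Back to the pairing through C8-C1, in the remaining shape. The computed structure has 2.47 Å for C9-C6 and 2.09 Å for C8-C1 at the transition state of the exo meta path. I ask the same question once more. At the transition state of the exo meta path, C9-C6 is less advanced than C8-C1.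

Where do these four saddle points stand on the way from the two molecules to the ring? The transition state is early in all four paths.

Now the heights of the barriers. The level is ωB97M-V/def2-TZVP//B3LYP-D3(BJ)/def2-SVP in the gas phase, the energies are given in electronic energy and a barrier is counted from the separated molecules, unless something else is named. I line all four paths up. In rising order of the barrier in electronic energy above the separated molecules at ωB97M-V/def2-TZVP//B3LYP-D3(BJ)/def2-SVP in the gas phase: the endo ortho path, 18.1 kcal/mol, and the exo ortho path, 18.7 kcal/mol, about the same; the endo meta path, 19.9 kcal/mol, and the exo meta path, 20.3 kcal/mol, about the same.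

How do the two ortho paths stand against each other? The barrier in electronic energy above the separated molecules at ωB97M-V/def2-TZVP//B3LYP-D3(BJ)/def2-SVP in the gas phase of the exo ortho path and that of the endo ortho path lie 0.6 kcal/mol apart, which counts as about the same. I commit to the plain statement: the endo ortho path and the exo ortho path lie too close to name a winner.

And the meta paths, set against the endo ortho path? The barrier in electronic energy above the separated molecules at ωB97M-V/def2-TZVP//B3LYP-D3(BJ)/def2-SVP in the gas phase of the endo meta path lies 1.8 kcal/mol above that of the endo ortho path. The other one comes next: the barrier in electronic energy above the separated molecules at ωB97M-V/def2-TZVP//B3LYP-D3(BJ)/def2-SVP in the gas phase of the exo meta path lies 2.2 kcal/mol above that of the endo ortho path. Across the series the calculation has a range of 2.2 kcal/mol between the lowest and the highest value of the barrier in electronic energy above the separated molecules at ωB97M-V/def2-TZVP//B3LYP-D3(BJ)/def2-SVP in the gas phase in the series.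

Each path also ends in its own product, and I note each end point in turn. I begin with a reaction energy on the endo meta path of -43.9 kcal/mol in electronic energy between the separate, relaxed molecules of the two sides at ωB97M-V/def2-TZVP//B3LYP-D3(BJ)/def2-SVP in the gas phase. Next comes a reaction energy on the exo ortho path of -43.2 kcal/mol in electronic energy between the separate, relaxed molecules of the two sides at ωB97M-V/def2-TZVP//B3LYP-D3(BJ)/def2-SVP in the gas phase. Then I have a reaction energy on the endo ortho path of -42.3 kcal/mol in electronic energy between the separate, relaxed molecules of the two sides at ωB97M-V/def2-TZVP//B3LYP-D3(BJ)/def2-SVP in the gas phase. The last entry is a reaction energy on the exo meta path of -44.0 kcal/mol in electronic energy between the separate, relaxed molecules of the two sides at ωB97M-V/def2-TZVP//B3LYP-D3(BJ)/def2-SVP in the gas phase.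

One atom remains to examine: C8, the carbon with the chlorine. I go back to the four transition states and read its charge. In rising order of the charge on C8 at the transition state: the endo ortho path, -0.15 e, and the exo ortho path, -0.14 e, about the same; the endo meta path, -0.11 e, and the exo meta path, -0.11 e, about the same. Does the charge on C8 go along with the barrier here? Among the four paths, in every pair that differs in both, the lower barrier in electronic energy above the separated molecules at ωB97M-V/def2-TZVP//B3LYP-D3(BJ)/def2-SVP in the gas phase goes with the more negative charge on C8 at the transition state.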